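The bonds to be made and broken are read from the labelled reaction `C[C:1]#[N+:8][CH-:7]/[C:2](C(F)F)=[N:3]/C>>C[c:1]1[n:8][cH:7][c:2](C(F)F)[n:3]1C`. The step drawn here, read from left to right, is a ring closure of a C-imidoyl nitrile ylide to an imidazole. On the left stands an open-chain species with two formal charges, a positive one on N8 and a negative one on C7. Its five reacting atoms run in a line from C1 through N8, C7 and C2 to N3. C1 is triple-bonded to N8, C7 is singly bonded to each of its two chain neighbours, and C2 is double-bonded to N3. On the right stands a neutral imidazole. The imidazole ring has five atoms, two of them nitrogen. One new bond appears, C1-N3, which joins the two ends of the chain, and no bond is broken. C2-N3 drops to a single bond. C7-C2 rises to a double bond. C1-N8 is drawn as a double bond on the product side. C1 carries a methyl group, and N3 carries a second methyl group. C2 carries a difluoromethyl group, C7 carries one hydrogen, and N8 carries no substituent. The energies are electronic, in the gas phase; by reaction energy is meant the difference between the reactant and the product, each at its lowest located minimum; the geometries come from B3LYP-D3(BJ)/def2-SVP and stay the same at both levels. This step's reaction energy reads -65.2 kcal/mol at B3LYP-D3(BJ)/def2-SVP and -72.1 kcal/mol at ωB97M-V/def2-TZVP; that is a shift of -6.9 kcal/mol. Over 43 counted steps of this class, the same change of level shifts the reaction energy by -6.6 kcal/mol in the median, by -7.4 kcal/mol to -6.0 kcal/mol in eight of ten; among those counted, this step lies inside that span. With a further step of this class in hand, its reaction energy at B3LYP-D3(BJ)/def2-SVP less 6.6 kcal/mol stands for the one at ωB97M-V/def2-TZVP, allowing 0.8 kcal/mol (how far the span above reaches from its median); the margin tells how well the one level can stand in for the other in this class, not how accurate either is. On this step: -65.2 kcal/mol less 6.6 kcal/mol gives -71.8 kcal/mol, against -72.1 kcal/mol at ωB97M-V/def2-TZVP; 0.3 kcal/mol apart, inside the margin.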